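For the step `CC(C)C[C@@H:7]([CH:8]=[CH2:3])[O:6][C:1]#[N:2]>>CC(C)C/[CH:7]=[CH:8]/[CH2:3][N:2]=[C:1]=[O:6]`, with N2-C3 to make and O6-C7 to break, how high is the barrier, and how does this step stand among the steps of its class?

As drawn, from left to right, this step is a [3,3]-sigmatropic rearrangement of an allylic cyanate or thiocyanate to an isocyanate or isothiocyanate.

The reactant is an allylic cyanate. C7 is a stereocentre that bears one hydrogen, an isobutyl group, the vinyl group made of C8 and C3, and the oxygen O6. O6 carries C1, the carbon of the cyano group, and C1 is triply bonded to N2. C8 bears one hydrogen, and C3, the terminal carbon of the vinyl group, bears two. The three carbons C7, C8 and C3 make up the allyl unit, while O6, C1 and N2 make up the cyanate unit, and the one link between these two units is O6-C7. No bond of the isobutyl group changes.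

Six bonds change in this step. N2-C3 forms and O6-C7 breaks: the allyl unit passes from oxygen to nitrogen and is now attached through its other end, C3. Within the allyl unit, C8-C3 drops to a single bond and C7-C8 rises to a double bond. Within the cyanate unit, N2-C1 drops to a double bond and C1-O6 rises to a double bond. At the saddle point the reacting atoms O6, C1, N2, C3, C8 and C7 form a ring of six atoms.

The product is an isocyanate: C3 is now a methylene carbon bonded to N2, and the new double bond between C7 and C8 is drawn trans, with the isobutyl group on C7. C7 is no longer a stereocentre.

Both barriers are electronic energies in the gas phase, counted from the reactant at its lowest located minimum, on geometries from B3LYP-D3(BJ)/def2-SVP.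

The barrier of this step: 15.0 kcal/mol at B3LYP/def2-SVP; 13.3 kcal/mol at B3LYP-D3(BJ)/def2-SVP; the move, -1.7 kcal/mol.

That move has a median of -1.8 kcal/mol in its class (165 steps computed alike) and runs from -2.7 kcal/mol to -0.8 kcal/mol in eight of ten: this step lies inside that span.

A next step of this class computed alike: its barrier at B3LYP/def2-SVP plus the class's median, give or take 1.0 kcal/mol, is what to expect at B3LYP-D3(BJ)/def2-SVP: it held in eight of ten or more of these steps.

Tried on this step: 13.2 kcal/mol expected, 13.3 kcal/mol found at B3LYP-D3(BJ)/def2-SVP: off by 0.1 kcal/mol, inside the allowance.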